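Take the bonds that have to change in `C[N+:1](=[CH2:4])[C-:2](c1cccnc1)/[CH:9]=[C:5](/C)[CH3:10]>>C[N:1]([CH3:4])/[C:2](c1cccnc1)=[CH:9]\[C:5](C)=[CH2:10]`: H10-C4 forms and H10-C10 breaks. What does that ask of the atoms? H10 starts on C10, a methyl carbon attached to C5, and it ends on C4, the methylene carbon on N1. Count along the chain from C10 through C5, C9, C2 and N1 to C4 and you pass six atoms.

What else changes in the drawing? The reactant carries a formal positive charge on N1 and a formal negative charge on C2, and C2 also bears the pyridine ring. The product carries neither charge. N1-C4 drops to a single bond, and C4 is now a methyl carbon. C9-C2 rises to a double bond. C5-C9 drops to a single bond, and C10-C5 rises to a double bond. The step drawn here, read from left to right, is a [1,6] shift of hydrogen from a methyl group, cis to the dipole on the far carbon of the vinyl group, to the methylene end of a vinyl azomethine ylide, giving an N-methyl-1-aminodiene.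

The saddle point and the minima on both sides were optimised at B3LYP-D3(BJ)/def2-SVP, and every other level you meet here is a single point on those geometries. How high is the barrier at each of these levels, and how far does the number differ from one level to the next? And how much energy lies between reactant and product at each of them?

Before any energy, one convention: unless something else is named, barriers are counted from the reactant at its lowest located minimum and given in electronic energy, in the gas phase, at B3LYP-D3(BJ)/def2-SVP.

Begin with the level that shares its functional with the geometry's own and uses another basis set. There, set against B3LYP-D3(BJ)/def2-SVP, B3LYP-D3(BJ)/6-31G(d)//B3LYP-D3(BJ)/def2-SVP moves the barrier, counted from the reactant at its lowest located minimum, by 0.4 kcal/mol: the two values count as about the same; both barriers are in electronic energy in the gas phase. Now comes another functional, first with one basis set: set against B3LYP-D3(BJ)/def2-SVP, M06-2X/6-311+G(d,p)//B3LYP-D3(BJ)/def2-SVP raises the barrier, counted from the reactant at its lowest located minimum, by 2.6 kcal/mol; both barriers are in electronic energy in the gas phase. With its second basis set, set against B3LYP-D3(BJ)/def2-SVP, M06-2X/def2-TZVP//B3LYP-D3(BJ)/def2-SVP raises the barrier, counted from the reactant at its lowest located minimum, by 3.0 kcal/mol; both barriers are in electronic energy in the gas phase. A third functional enters next: set against B3LYP-D3(BJ)/def2-SVP, PBE0-D3(BJ)/def2-TZVP//B3LYP-D3(BJ)/def2-SVP moves the barrier, counted from the reactant at its lowest located minimum, by 0.1 kcal/mol: the two values count as about the same; both barriers are in electronic energy in the gas phase. And the fourth? Set against B3LYP-D3(BJ)/def2-SVP, ωB97X-D/6-311+G(d,p)//B3LYP-D3(BJ)/def2-SVP raises the barrier, counted from the reactant at its lowest located minimum, by 1.3 kcal/mol; both barriers are in electronic energy in the gas phase.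

What are the barriers themselves, in that same order of levels? On the geometries optimised at B3LYP-D3(BJ)/def2-SVP, the saddle point's and those of the minima on both sides, the barrier in electronic energy above the reactant at its lowest located minimum in the gas phase comes to 7.4 kcal/mol at B3LYP-D3(BJ)/def2-SVP, 7.8 kcal/mol at B3LYP-D3(BJ)/6-31G(d), 10.0 kcal/mol at M06-2X/6-311+G(d,p), 10.4 kcal/mol at M06-2X/def2-TZVP, 7.5 kcal/mol at PBE0-D3(BJ)/def2-TZVP and 8.7 kcal/mol at ωB97X-D/6-311+G(d,p).

Now the other end of the path. How much energy separates reactant and product, level by level? Start from a reaction energy that comes to -18.0 kcal/mol between the reactant and the product, each at its lowest located minimum, in electronic energy at B3LYP-D3(BJ)/def2-SVP in the gas phase. Beside it stands a reaction energy that comes to -19.1 kcal/mol between the reactant and the product, each at its lowest located minimum, in electronic energy at B3LYP-D3(BJ)/6-31G(d)//B3LYP-D3(BJ)/def2-SVP in the gas phase. Then comes a reaction energy that comes to -21.0 kcal/mol between the reactant and the product, each at its lowest located minimum, in electronic energy at M06-2X/6-311+G(d,p)//B3LYP-D3(BJ)/def2-SVP in the gas phase. Next you have a reaction energy that comes to -20.8 kcal/mol between the reactant and the product, each at its lowest located minimum, in electronic energy at M06-2X/def2-TZVP//B3LYP-D3(BJ)/def2-SVP in the gas phase. The calculation then offers a reaction energy that comes to -17.6 kcal/mol between the reactant and the product, each at its lowest located minimum, in electronic energy at PBE0-D3(BJ)/def2-TZVP//B3LYP-D3(BJ)/def2-SVP in the gas phase. And you end on a reaction energy that comes to -22.1 kcal/mol between the reactant and the product, each at its lowest located minimum, in electronic energy at ωB97X-D/6-311+G(d,p)//B3LYP-D3(BJ)/def2-SVP in the gas phase.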